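How high is the barrier for opening this sulfur ring, and how much does that figure depend on the kind of calculation behind it?

Start with what sits on and around the reacting atoms in `C[C:1]1(C)[CH:3]=[CH:4][CH:7]=[C:8](c2cccc(C#N)c2)[S:2]1>>C[C:1](C)=[CH:3]/[CH:4]=[CH:7]\[C:8](c1cccc(C#N)c1)=[S:2]`. C1 is a saturated ring carbon with two methyl groups, and its ring neighbours are S2 and C3. S2 carries no substituent and links C1 to C8. C8 bears a phenyl ring with a cyano group meta to the point of attachment. As drawn, from left to right, this step is a six-electron ring opening of a 2H-thiopyran, in which the bond from sulfur to the saturated ring carbon breaks, to an open-chain thiocarbonyl compound with a cis middle double bond.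

The reactant's ring has six atoms: C1, C3, C4, C7, C8 and S2. It holds two carbon-carbon double bonds, C3-C4 and C7-C8, joined through the single bond C4-C7, and each of C3, C4 and C7 bears one hydrogen. S2-C1 breaks, and the ring opens between the sulfur and the carbon with the methyl groups. In the product, C1-C3 rises to a double bond, which puts the two methyl groups on an alkene carbon at the end of the chain. C3-C4 drops to a single bond, C4-C7 rises to a double bond, and C7-C8 drops to a single bond. S2-C8 rises to a double bond, and the sulfur, now bonded to C8 alone, is the thiocarbonyl sulfur on the carbon that bears the aryl group.

Electronic energies in the gas phase, barriers from the reactant at its lowest located minimum; both levels on geometries from B3LYP-D3(BJ)/def2-SVP. +0.5 kcal/mol: by so much this step's barrier moves from B3LYP/def2-SVP, 24.5 kcal/mol, to B3LYP-D3(BJ)/def2-SVP, 25.0 kcal/mol. For that change the class's median is +0.1 kcal/mol over 290 steps computed alike; eight of ten lie between -0.1 kcal/mol and +0.5 kcal/mol; this step lies at the upper edge of that span. The class's median move, +0.1 kcal/mol, is slight, and the allowance is what counts; the class's median added to the barrier at B3LYP/def2-SVP estimates the barrier at B3LYP-D3(BJ)/def2-SVP for a next step computed alike, 0.4 kcal/mol being the allowance: eight of ten or more of the steps counted came within the allowance. With nothing added this step's barriers at B3LYP/def2-SVP and at B3LYP-D3(BJ)/def2-SVP lie 0.5 kcal/mol apart; the sum with the median, 24.6 kcal/mol, is 0.4 kcal/mol off, within the allowance. This step is one of the 290 steps counted. This step's barrier is better taken from ωB97M-V/def2-TZVP, which on the same geometries gives 32.7 kcal/mol.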